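`O=[C:4]=[CH:8]Cl.FC(F)(F)[CH:5]=[O:3]>>O=[C:4]1[C@H:8](Cl)[C@@H:5](C(F)(F)F)[O:3]1`

`O=[C:4]=[CH:8]Cl.CC(C)[CH:5]=[O:3]>>CC(C)[C@@H:5]1[C@@H:8](Cl)[C:4](=O)[O:3]1`

As drawn, from left to right, either reaction is a [2+2] cycloaddition of a ketene with a carbonyl compound to a beta-lactone.

In the trifluoromethyl member and the isopropyl member alike, the ketene partner is the same molecule: C4 is doubly bonded to an oxygen and to C8, and C8 carries one chlorine and one hydrogen. The carbonyl partner in both is an aldehyde, whose carbon C5 carries one hydrogen and is doubly bonded to O3. Two bonds form in each reaction, C8-C5 and C4-O3, and none breaks as drawn. C8-C4 drops to a single bond, and C5-O3 drops to a single bond. The two members differ in one group, which sits directly on C5, an atom of the new bond C8-C5. In the trifluoromethyl member that group is a carbon bearing three fluorine atoms; in the isopropyl member it is a carbon bearing two methyl groups and one hydrogen. Each product is a beta-lactone with a four-membered ring. That ring holds C4, C8, C5 and O3. C4 keeps its doubly bonded oxygen outside the ring, C8 carries the chlorine and C5 the varied group, and both C8 and C5 are drawn as stereocentres.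

Two barriers that lie 1.0 kcal/mol or less apart count as too close to call; for either member a barrier is the height above the separated molecules; both media are asked on one set of geometries, optimised in the gas phase; the barriers are told in electronic energy, all of them at B3LYP-D3(BJ)/def2-SVP.

In the gas phase one finds a barrier of 12.1 kcal/mol for the trifluoromethyl member and of 12.5 kcal/mol for the isopropyl member; the gap, 0.4 kcal/mol, is too close to call.

The trifluoromethyl member comes to a barrier of 13.5 kcal/mol in a conductor-like polarizable continuum model of acetonitrile, the isopropyl member to one of 11.6 kcal/mol, a gap of 1.9 kcal/mol with the isopropyl member as the lower.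

Between the gas phase and the conductor-like model of acetonitrile the two barriers move by +1.4 kcal/mol (the trifluoromethyl member) and -0.9 kcal/mol (the isopropyl member); with its sign, as the isopropyl member's barrier less the trifluoromethyl member's, the gap reads +0.4 kcal/mol and then -1.9 kcal/mol: a move of 2.3 kcal/mol.

Among 455 counted pairs that 355 reactions of the class form, a gap moves by 0.7 kcal/mol in the median where a barrier moves by 0.9 kcal/mol (sizes alone), and by 1.5 kcal/mol or less in eight pairs of ten; where the gap is called in the gas phase, in 332 pairs, the order holds in the conductor-like model of acetonitrile in 306, turns in 5 and is too close to call in 21; this pair is one of those counted.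

For a further pair of this class, carry the gap over from the gas phase to the conductor-like model of acetonitrile unchanged and allow 1.5 kcal/mol, which covers eight cases of ten; a single barrier moves further, though by less than twice as much: 0.9 kcal/mol in the median against 0.7 kcal/mol; how true the continuum model is lies outside these numbers.

For this pair the gap's move is 2.3 kcal/mol: beyond the 1.5 kcal/mol of eight in ten; and an order that cannot be called in the gas phase is called in the conductor-like model of acetonitrile: the lower barrier is the isopropyl member's.

How often such an estimate holds was counted on some computed cases of the class; for further cases it may hold less often.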